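Let us begin with what you can read straight off the drawing, and leave the energies for later. Here is the reaction as drawn: `C[C:4](C)=[N+:8]=[N-:7].Clc1ccc(C[C:6]#[CH:9])cc1>>C[C:4]1(C)[N:8]=[N:7][CH:9]=[C:6]1Cc1ccc(Cl)cc1`. Start on the left with the diazo compound. C4 carries two methyl groups and is joined to N8, and N8 in turn is joined to N7 at the end of the chain. N8 has a formal positive charge and N7 a formal negative charge. Now move to the alkyne. C9 is its terminal carbon and carries a hydrogen. C6 is the inner carbon, and it carries a methylene group, which leads on to a benzene ring with a chlorine atom in the para position.

On the right you find a new ring of five atoms. Walk round that ring from C4 and you pass N8, N7, C9 and C6, and then you are back at C4. The two methyl groups stay on C4, the methylene group stays on C6, and the hydrogen stays on C9. Two bonds form: C4-C6 and N7-C9. C4-N8 drops to a single bond. C6-C9 is drawn as a triple bond on the left and as a double bond on the right. The step drawn here, read from left to right, is a 1,3-dipolar cycloaddition of a diazo compound to an alkyne.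

Now we leave the drawing and turn to the calculation. For all that comes next, here the level is B3LYP-D3(BJ)/def2-SVP in the gas phase, energies are told in electronic energy and a barrier is measured from the complex of the two partners, save where something else is named. By bond order is meant the Wiberg bond order in the IAO basis. Along the path the bonds change in one stage.

Where does the transition state lie? 33% of the stretch of the path in which the bonds change lies before the transition state. Is that early or late? Early or late is judged here by the bond orders: on average the two forming bonds have come 26% of their way at the transition state (early under 40%, late over 60%), which makes it early; the place on the way, in per cent of the stretch, is a second measure. How high is the barrier at that point? The climb comes out as an 18.0 kcal/mol barrier at B3LYP-D3(BJ)/def2-SVP in the gas phase, in electronic energy, above the complex of the two partners. Beside it stands a 19.4 kcal/mol barrier at ωB97M-V/def2-TZVP//B3LYP-D3(BJ)/def2-SVP in the gas phase, in electronic energy, above the complex of the two partners.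

Take C4-C6 and N7-C9 at the top of the climb: once 33% of the stretch of the path in which the bonds change lies behind, the electronic energy at B3LYP-D3(BJ)/def2-SVP in the gas phase has come to 18.0 kcal/mol above the complex of the two partners; C4-C6 measures 2.32 Å (bond order 0.27), N7-C9 measures 2.27 Å (0.27). Then stay with C4-C6 and N7-C9 on the other side of the top: once 74% of that stretch lies behind, the energy has come to -12.3 kcal/mol; C4-C6 measures 1.82 Å (bond order 0.81), N7-C9 measures 1.84 Å (0.79). The path goes on beyond the point at 74% of that stretch: the energy there is still 36.9 kcal/mol above the minimum at the product end of the path. The whole step has a reaction energy of -49.2 kcal/mol at B3LYP-D3(BJ)/def2-SVP in the gas phase, in electronic energy, between the minima at the two ends of the path.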